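`CO[C:3]1=[CH:7][C@@H:5]2[C:11](=O)[O:2][C@H:8]1[C:9](C)=[C:4]2C`

Let us draw the molecule on the board and read off what sits around the reacting atoms. C5 and C8 are the bridgeheads, each with one hydrogen. C5 holds the carbonyl carbon C11, C8 holds the ring oxygen O2, and C11 and O2 are bonded to each other. Beside C8 we find C3, which carries the methoxy group, and C9, which carries a methyl group. Beside C5 we find C4, which carries the second methyl group, and C7, which carries only a hydrogen. Two carbon-carbon double bonds stand in the other two bridges, one between C3 and C7, one between C4 and C9.

The step we want to think through is `CO[C:3]1=[CH:7][C@@H:5]2[C:11](=O)[O:2][C@H:8]1[C:9](C)=[C:4]2C>>CO[c:3]1[cH:7][cH:5][c:4](C)[c:9](C)[cH:8]1.O=[C:11]=[O:2]`. The step drawn here, read from left to right, is a retro-Diels-Alder loss of carbon dioxide from the bicyclic adduct of a 2-pyrone and an alkyne.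

Two bonds break, C5-C11 and C8-O2. That frees the unit of C11 and O2, with its carbonyl oxygen, as carbon dioxide, `O=C=O`, and the remaining carbons make up the ring of `CO[c:3]1[cH:7][cH:5][c:4](C)[c:9](C)[cH:8]1`, with the methoxy group on C3 and the methyl groups on C4 and C9.

Two conventions go on the board. By bond order is meant the Wiberg bond order in the IAO basis, by charge the IAO charge. The level is B3LYP-D3(BJ)/def2-SVP in the gas phase and the energies are given in electronic energy, unless something else is named; a barrier is counted from the minimum at the reactant end of the path.

Let us keep our eyes on C5-C11 and C8-O2 and walk along the path from the reactant end. In the calculation, at 4% of the stretch of the path in which the bonds change the electronic energy at B3LYP-D3(BJ)/def2-SVP in the gas phase is 6.8 kcal/mol above the minimum at the reactant end of the path, with C5-C11 at 1.56 Å (bond order 0.89), C8-O2 at 1.61 Å (0.80).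

How high is the climb? The climb comes out as a barrier in electronic energy above the minimum at the reactant end of the path at B3LYP-D3(BJ)/def2-SVP in the gas phase that comes to 17.3 kcal/mol. Beside it we place a barrier in electronic energy above the minimum at the reactant end of the path at ωB97M-V/def2-TZVP//B3LYP-D3(BJ)/def2-SVP in the gas phase that comes to 22.3 kcal/mol.

Where does the transition state lie? The transition state lies at 36% of the stretch of the path in which the bonds change.

And how far have the two breaking bonds moved there? The two breaking bonds have made 39% of their change in bond order at the transition state, on average: by that measure (under 40% early, over 60% late) it is early; where it lies on the way, in per cent of the stretch, is another measure.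

Do the two bonds change together, or one after the other? Along the path C5-C11 lags behind C8-O2. Along the path the bonds change in one stage.

Beyond the transition state we return to C5-C11 and C8-O2. On the computed path, at 99% of the stretch of the path in which the bonds change the electronic energy at B3LYP-D3(BJ)/def2-SVP in the gas phase is 22.1 kcal/mol below the minimum at the reactant end of the path, with C5-C11 at 2.38 Å (bond order 0.08), C8-O2 at 2.44 Å (0.02).

At 99% of that stretch the path is not yet at its end: the energy there lies 26.5 kcal/mol above the minimum at the product end of the path. The calculation gives a reaction energy in electronic energy between the minima at the two ends of the path at B3LYP-D3(BJ)/def2-SVP in the gas phase that comes to -48.6 kcal/mol.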